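What sits on the reacting atoms? In `[H]/N=[CH:2]\[C:7](=N\[H])[O:9][CH:3]=O>>N=[C:7]=[O:9].[H]/N=[CH:2]\[CH:3]=O`, C2 bears one hydrogen and a doubly bound imine nitrogen, C7 bears a second imine nitrogen, and C3 bears one hydrogen and a carbonyl oxygen. This step is classed by the bonds that change in it: a carbon-carbon bond forms, a carbon-carbon bond breaks, a carbon-oxygen bond breaks and a carbon-oxygen single bond becomes a double bond; the other members are steps that start from one molecule, taken from two public data sets and computed anew, that share this pattern. For the class it counts which bonds change and which of them share an atom, nothing else in the molecule; no member has more than 10 non-hydrogen atoms.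

How are these atoms linked in the reactant? The molecule holds no ring: it is a chain of C2, C7, O9 and C3, with single bonds between neighbours. O9 joins C7 to the formyl group at C3, in an ester-type link.

Which bonds change between these atoms? C3-C2 forms, joining the formyl carbon to the imine carbon at C2. C7-C2 breaks, and C3-O9 breaks. C7-O9 rises to a double bond. At the saddle point the reacting atoms C2, C3, O9 and C7 form a ring of four atoms.

What comes out of the step? Two molecules leave it: `N=[C:7]=[O:9]`, whose C7 now carries two double bonds, one to nitrogen and one to O9, and `[H]/N=C\C=O`, in which an imine carbon is bonded to an aldehyde carbon.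

Gas phase, electronic energies, barriers from the minimum at the reactant end of the path; the geometries come from B3LYP-D3(BJ)/def2-SVP. This step's barrier is 75.4 kcal/mol at B3LYP-D3(BJ)/def2-SVP and 77.8 kcal/mol at ωB97M-V/def2-TZVP: it moves by +2.4 kcal/mol. In its class, 107 steps computed alike, the same change comes to +3.0 kcal/mol in the median and to between +0.7 kcal/mol and +5.0 kcal/mol in eight of ten: this step lies inside that span. For a next step of this class computed alike, add the class's median to its barrier at B3LYP-D3(BJ)/def2-SVP and allow 2.3 kcal/mol either way for the barrier at ωB97M-V/def2-TZVP: eight of ten or more of the counted steps lay inside. With nothing added this step's barriers at B3LYP-D3(BJ)/def2-SVP and at ωB97M-V/def2-TZVP lie 2.4 kcal/mol apart; the class's median added gives a sum of 78.4 kcal/mol, 0.6 kcal/mol away: within the allowance. This step is one of the 107 steps counted.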